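The 4-chlorophenyl member: `C[C@H:4]1[C:9](=[O:2])[CH2:1][CH:8]=[C:5]1c1ccc(Cl)cc1>>C/[CH:4]=[C:5](\c1ccc(Cl)cc1)[CH:8]=[CH2:1].[C-:9]#[O+:2]`. The trifluoroacetyl member: `C[C@@H:4]1[C:9](=[O:2])[CH2:1][CH:8]=[C:5]1C(=O)C(F)(F)F>>C/[CH:4]=[C:5](\C(=O)C(F)(F)F)[CH:8]=[CH2:1].[C-:9]#[O+:2]`. The two reactions shown share their class: either one, taken from left to right as drawn, is a cheletropic loss of carbon monoxide from a cyclic ketone to a diene.

Both members share one reacting core. The left-hand side of each holds a single molecule, a five-membered ring of C1, C9, C4, C5 and C8. In this ring C9 is the ketone carbon, double-bonded to O2; C1 is a methylene; C4 carries a methyl group and a hydrogen; C5 and C8 share the ring's carbon-carbon double bond. The right-hand side of each holds two separate molecules, an open-chain diene and carbon monoxide. C4-C9 and C1-C9 break, so the ring is gone and C9 is bonded to O2 alone. C9-O2, drawn double on the left, is drawn triple on the right. C4-C5 rises to a double bond, C8-C1 rises to a double bond, and C5-C8 drops to a single bond; the diene chain runs through C4, C5, C8 and C1. The one group that differs is the group on C5: a 4-chlorophenyl group in the 4-chlorophenyl member, a trifluoroacetyl group in the trifluoroacetyl member. On both sides it sits directly on C5, an atom whose bonds to C4 and C8 change. On the left-hand side C5 is next to C4, one end of the C4-C9 bond that breaks.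

A reaction energy is, for both members, the difference between the separate, relaxed molecules of the two sides, left-hand side subtracted from right-hand side; the four numbers rest on the structures optimised in the gas phase; what is compared throughout is the electronic reaction energy at B3LYP-D3(BJ)/def2-SVP; two reaction energies within 1.0 kcal/mol of each other are too close to call; otherwise the more negative one is named as the lower. The reaction energies in the gas phase are 30.5 kcal/mol (the 4-chlorophenyl member) and 33.9 kcal/mol (the trifluoroacetyl member), so that the 4-chlorophenyl member lies 3.4 kcal/mol lower. In a conductor-like polarizable continuum model of toluene the reaction energy of the 4-chlorophenyl member is 31.9 kcal/mol and that of the trifluoroacetyl member 35.4 kcal/mol; the two differ by 3.5 kcal/mol, with the 4-chlorophenyl member the lower. The difference, the trifluoroacetyl member's reaction energy less the 4-chlorophenyl member's, is itself a reaction energy: that of a formal exchange, the trifluoroacetyl member's reaction run forwards and the 4-chlorophenyl member's run backwards. From the gas phase to the conductor-like model of toluene, +1.4 kcal/mol is the shift of the 4-chlorophenyl member's reaction energy and +1.5 kcal/mol that of the trifluoroacetyl member's; the difference was +3.4 kcal/mol and becomes +3.5 kcal/mol: a change of 0.1 kcal/mol. In this class, where 320 pairs of 264 reactions are counted, the median sizes are 1.3 kcal/mol for the shift of a reaction energy and 0.2 kcal/mol for the change of a difference; in eight pairs out of ten the change stays at 0.4 kcal/mol or less; ranking is possible in the gas phase for 192 pairs: in the conductor-like model of toluene the ranking comes out the same in 178, opposite in none, too close to call in 14; that count includes this pair. For one more pair from the class, take the difference as it stands in the gas phase and use that value in the conductor-like model of toluene: eight pairs out of ten stay within 0.4 kcal/mol; the lower member stays the lower in 178 of 192 pairs that can be ranked; for a single reaction energy the median shift is 1.3 kcal/mol, two times the difference's 0.2 kcal/mol or more; what is measured is the change of medium, not the error of the continuum model. This pair: a change of 0.1 kcal/mol in the difference, within the 0.4 kcal/mol that covers eight pairs in ten; the ranking is the same both times: the 4-chlorophenyl member lies lower in the gas phase and in the conductor-like model of toluene.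

How often such an estimate holds was counted on some computed cases of the class; for further cases it may hold less often.

With the geometries unchanged, a better level, ωB97M-V/def2-TZVP, gives gas-phase reaction energies of +25.1 kcal/mol for the 4-chlorophenyl member and +29.0 kcal/mol for the trifluoroacetyl member.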